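Which bonds are new and which are lost in the step drawn here, and where does this step stand in its class? In `CC(C)(C)[CH:1]=[C:6]=O`, a tert-butyl group and one hydrogen sit on C1, and C6, its double-bond neighbour, carries the terminal oxygen. In `CC(C)[CH:7]=[O:2]`, an isopropyl group and one hydrogen sit on the carbonyl carbon C7, and O2 is the carbonyl oxygen. The product side is `CC(C)[C@H:7]1[C@H:1](C(C)(C)C)[C:6](=O)[O:2]1`. As drawn, from left to right, this step is a [2+2] cycloaddition of a ketene with a carbonyl compound to a beta-lactone. The left side holds two separate molecules, the ketene and the aldehyde; the right side holds one, the beta-lactone. Two bonds form. C1-C7 is a new carbon-carbon bond, joining the ketene carbon that bears the tert-butyl group to the carbonyl carbon of the aldehyde. C6-O2 is a new carbon-oxygen bond, joining the central ketene carbon to the aldehyde oxygen. C1-C6 drops to a single bond, and C7-O2 drops to a single bond. The product contains a four-membered ring. The tert-butyl group on C1 and the isopropyl group on C7 now stand on neighbouring ring atoms. C6 is bonded to three atoms, and O2 is bonded to two carbons. C1 and C7 are both drawn as stereocentres with a defined configuration. Each reaction energy is taken between the separate, relaxed molecules of the two sides; all energies are electronic energies in the gas phase; one set of geometries, optimised at B3LYP-D3(BJ)/def2-SVP, serves both levels. This step's reaction energy is -28.0 kcal/mol at B3LYP/def2-SVP and -35.5 kcal/mol at B3LYP-D3(BJ)/def2-SVP; the shift is -7.5 kcal/mol. In this class, with 383 steps counted, shifts run from -7.2 kcal/mol to -4.3 kcal/mol in eight cases of ten, with a median of -5.6 kcal/mol; this step is among those counted and lies under that span. Given a further step of the class, its reaction energy at B3LYP/def2-SVP less 5.6 kcal/mol stands for the one at B3LYP-D3(BJ)/def2-SVP, allowing 1.6 kcal/mol, that span's farthest reach from its median; that margin is on the change of level alone. For this step the rule yields -28.0 kcal/mol less 5.6 kcal/mol, that is -33.6 kcal/mol; at B3LYP-D3(BJ)/def2-SVP the calculation gives -35.5 kcal/mol; the difference, 1.9 kcal/mol, is outside the margin.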